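`CCOC(=O)[C@@H:4](C)[c:1]1[n:2][o:6][c:7](=O)[o:9]1`

Reading off the drawing: C4 bears a hydrogen, a methyl group and the ethyl ester group, attached through the ester's carbonyl carbon, and its fourth bond runs to C1 of the dioxazolone: `CCOC(=O)[C@@H:4](C)[c:1]1[n:2][o:6][c:7](=O)[o:9]1>>CCOC(=O)[C@@H:4](C)[N:2]=[C:1]=[O:9].O=[C:7]=[O:6]`. As drawn, from left to right, this step is a loss of carbon dioxide from a dioxazolone to an isocyanate (the Lossen type).

The dioxazolone ring has five members. Going round it from C1, the atoms are N2, O6, C7, O9 and back to C1. C1 is drawn with a double bond to N2 and a single bond to O9, and it carries the side chain through C4. N2 has no substituent outside the ring, and its one other ring neighbour is O6. C7 is the carbonyl carbon of the ring: it has an exocyclic oxygen and stands between O6 and O9. No ring atom carries a hydrogen. C4 is a stereocentre.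

As drawn, one bond forms and three break. C4-C1 breaks and C4-N2 forms, so C4 exchanges a ring carbon for a ring nitrogen as its partner. N2-O6 breaks, which opens the ring at its nitrogen-oxygen link. C7-O9 breaks as well, which cuts the ring a second time and separates C7 and its oxygens from the remaining atoms. C1-O9 rises to a double bond, and O6-C7 rises to a double bond. The ester carbonyl, the ethyl group and the methyl group have no bond on the list of changes, and neither does the exocyclic oxygen on C7.

The products are the isocyanate `CCOC(=O)[C@@H:4](C)[N:2]=[C:1]=[O:9]`, in which C4 is a stereocentre drawn with N2 in the place that C1 held, and carbon dioxide `O=[C:7]=[O:6]`, made of C7, O6 and the former carbonyl oxygen.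

Both barriers count from the reactant at its lowest located minimum, at B3LYP-D3(BJ)/def2-SVP in the gas phase, with geometries and harmonic frequencies of that level; in this class one molecule passes through the saddle point. Vibrations keep half a quantum each even at absolute zero: the zero-point energy; its change on the way to the saddle point goes into the barrier. The barrier goes from 37.8 kcal/mol in electronic energy to 34.6 kcal/mol with zero-point energy: by -3.2 kcal/mol. Four in five of 233 counted reactions of the class show a correction from -3.3 kcal/mol to -3.0 kcal/mol, median -3.2 kcal/mol. Among these reactions a correction of -3.2 kcal/mol brought the electronic barrier to the one with zero-point energy, within a margin of 0.2 kcal/mol, in at least four cases in five. Here: 37.8 kcal/mol less 3.2 kcal/mol leaves 34.6 kcal/mol, against 34.6 kcal/mol computed: 0.0 kcal/mol apart, inside the margin.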